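The starting material is `[N-:9]=[N+:3]=[N:2][C:7](=O)[c:5]1ccc(C(=O)C(F)(F)F)cc1`: a six-membered benzene ring with two groups on opposite corners. One corner holds a trifluoroacetyl group, a ketone carbonyl with a trifluoromethyl group on it. The opposite corner is the part to watch. There the ring carbon C5 carries the carbonyl carbon C7, C7 carries its oxygen and N2, and N2 starts a chain of three nitrogens, N2, N3 and N9. As drawn, N3 has the formal plus charge, N9 has the formal minus charge, and N2-N3 and N3-N9 are both double bonds. This is an acyl azide, with the aryl group on one side of the carbonyl and the azide on the other.

Drawn with labels, the step is `O=C(c1cc[c:5]([C:7](=O)[N:2]=[N+:3]=[N-:9])cc1)C(F)(F)F>>[N:9]#[N:3].O=C(c1cc[c:5]([N:2]=[C:7]=O)cc1)C(F)(F)F`.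

Go through the right-hand side atom by atom. N9 and N3 stand alone as dinitrogen, joined to nothing else. N2 has lost N3 and sits on the ring, bonded to C5 and to C7. C7 has lost the ring and is left with N2 and its oxygen, the central carbon of an isocyanate. The trifluoroacetyl group comes through with every bond as it was. This is the Curtius rearrangement: the aryl group shifts from carbon to nitrogen and dinitrogen leaves. All of these changes belong to one step, with a single saddle point between the acyl azide and the two products. What does it cost to get over that saddle point?

No structure was relaxed in a solvent: each number there rests on single points at the gas-phase geometries and is set against the gas phase; energies are electronic, at B3LYP-D3(BJ)/def2-SVP, the barrier counted from the minimum at the reactant end of the path; 0.5 kcal/mol or less counts as about the same. The calculation finds a barrier of 40.9 kcal/mol in the gas phase for this step. With the conductor-like model, acetonitrile lowers the barrier by 2.1 kcal/mol; toluene lowers it by 1.2 kcal/mol. With SMD, acetonitrile lowers the barrier by 1.7 kcal/mol; toluene lowers it by 0.7 kcal/mol. For each solvent the two continuum models, the conductor-like one and SMD, give barriers within 0.5 kcal/mol of each other. Charges are IAO charges. The labelled atoms are the ring carbon C5, the carbonyl carbon C7 and the three azide nitrogens N2, N3 and N9: C5-N2 forms, C5-C7 and N2-N3 break, C7-N2 rises to a double bond and N3-N9 rises to a triple bond. The labelled atoms bear 0.36 e less charge, whatever its sign, at the transition state than at the reactant end of the path. Take 100 steps computed alike whose labelled atoms bear over 0.10 e less charge, signs aside, at the transition state: acetonitrile in the conductor-like model lowers the barrier in 31 of them, leaves it about the same in 35 and raises it in 34; this step is among the 31 with the lower barrier; in SMD acetonitrile lowers this step's barrier. This step's gas-phase barrier is better taken from ωB97M-V/def2-TZVP, which on the same geometries gives 31.7 kcal/mol.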